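Look at this reaction with me: `COc1ccccc1[C:3]1=[CH:2][CH2:4][CH2:8]1>>COc1ccccc1[C:3]([CH:2]=[CH2:4])=[CH2:8]`. What sits on the reacting atoms? Start at C3: it carries a benzene ring, and that ring has a methoxy group on the carbon next to the point of attachment, so the substituent is a methoxyphenyl group. C3 is doubly bonded to C2, and C2 carries a single hydrogen. The other two labelled atoms, C4 and C8, are methylene groups with nothing on them but hydrogens. C4 hangs on C2, C8 hangs on C3, and C4 and C8 are bonded to each other. How large is the ring? Count it: C3, C2, C4, C8, so four atoms, a cyclobutene with the aryl group on one end of its double bond.

Now go to the right-hand side. What has happened to the ring? It is gone: the chain runs C8, C3, C2, C4, with a double bond at each end, and the aryl group still stands on C3. You can work out the bond changes by comparing the two drawings. C4-C8 breaks. C2-C3 drops to a single bond. C2-C4 rises to a double bond, and so does C3-C8. Does any new bond appear between atoms that were unconnected? None does: one bond breaks, and the three others change their order. Nothing leaves and nothing comes in, so this is the ring opening of a single molecule, and the product is a diene with the aryl group on an inner carbon. The methoxy group and the benzene ring stand outside the labelled set, and their bonds stay as drawn. How high is the barrier to this ring opening?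

No structure was relaxed in a solvent: each number there rests on single points at the gas-phase geometries and is set against the gas phase; energies are electronic, at B3LYP-D3(BJ)/def2-SVP, the barrier counted from the minimum at the reactant end of the path; 0.5 kcal/mol or less counts as about the same. For this ring opening the calculation gives a barrier of 36.8 kcal/mol in the gas phase. In the conductor-like model acetonitrile lowers the barrier by 0.2 kcal/mol and toluene lowers it by 0.1 kcal/mol: both count as about the same as in the gas phase. In SMD acetonitrile raises the barrier by 0.8 kcal/mol and toluene raises it by 1.0 kcal/mol. Between the conductor-like model and SMD the barrier differs most for toluene: by 1.1 kcal/mol, SMD's being the higher. By charge is meant the IAO charge. As drawn, the labelled atoms are the ring carbons of the reactant, C3 with the aryl group, C2 with its hydrogen, C4 and C8 the methylene carbons; at them C4-C8 breaks, C2-C3 drops to a single bond, and C2-C4 and C3-C8 each rise to a double bond. Signs aside, the labelled atoms bear about as much charge at the transition state as at the reactant end of the path. Take 100 steps computed alike whose labelled atoms bear about as much charge, signs aside, at the transition state: acetonitrile in the conductor-like model lowers the barrier in 54 of them, leaves it about the same in 33 and raises it in 13; this step is among the 33 with about the same barrier; in SMD acetonitrile raises this step's barrier.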